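`C/[C:8]([CH3:4])=[C:2](\c1ncco1)[CH:3]=[O:9]>>C[C:8](=[CH2:4])/[C:2](c1ncco1)=[CH:3]\[OH:9]`

`CC(=O)O/[C:2]([CH:3]=[O:9])=[C:8](\C)[CH3:4]>>CC(=O)O/[C:2](=[CH:3]/[OH:9])[C:8](C)=[CH2:4]`

As drawn, from left to right, either reaction is a [1,5] sigmatropic shift of hydrogen from a methyl group, cis to the carbonyl group, to the oxygen of an enone or enal, giving a dienol.

The oxazol-2-yl member and the acetoxy member share one skeleton: a carbon-carbon double bond between C8 and C2, with two methyl groups on C8 and an aldehyde, C3 and O9, on C2. One of those methyl groups is C4, and it carries H4, the hydrogen that changes place. The bond changes are the same in both reactions. H4-C4 breaks and H4-O9 forms. C4-C8 rises to a double bond, C8-C2 drops to a single bond, C2-C3 rises to a double bond, and C3-O9 drops to a single bond.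

The one group that is changed sits on C2. In the oxazol-2-yl member, an oxazole ring is attached to C2 through the ring carbon between nitrogen and oxygen. That ring has five members. In the acetoxy member, C2 carries an acetate ester through its single-bonded oxygen. Either way, the group stands directly on an atom with two changing bonds, and two bonds away from both C4 and O9. Each product is a dienol, with a hydroxyl group on C3, a methylene end at C4, one methyl group on C8, and the changed group on C2.

Both members' barriers are counted from the reactant at its lowest located minimum; the kind of energy and the level stay the same throughout: electronic energy, at B3LYP-D3(BJ)/def2-SVP; one set of geometries, from the gas phase, serves both media; two barriers that lie 1.0 kcal/mol or less apart count as too close to call.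

For the oxazol-2-yl member the barrier in the gas phase is 23.8 kcal/mol, for the acetoxy member it is 29.0 kcal/mol; between the two lies a gap of 5.2 kcal/mol, the oxazol-2-yl member being the lower.

The oxazol-2-yl member's barrier stands at 24.6 kcal/mol and the acetoxy member's at 31.3 kcal/mol in a conductor-like polarizable continuum model of acetonitrile; the oxazol-2-yl member's is the lower by 6.7 kcal/mol.

The change from the gas phase to the conductor-like model of acetonitrile moves the oxazol-2-yl member's barrier by +0.8 kcal/mol and the acetoxy member's by +2.3 kcal/mol; taken as the acetoxy member's barrier less the oxazol-2-yl member's, the gap is +5.2 kcal/mol in the gas phase and +6.7 kcal/mol in the conductor-like model of acetonitrile, a move of 1.5 kcal/mol.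

With 75 pairs of 67 reactions of this class counted, by size, the median move is 1.1 kcal/mol for a barrier and 0.1 kcal/mol for a gap, and eight gaps of ten move by 0.3 kcal/mol or less; 28 of the pairs have a gap that is called in the gas phase: in the conductor-like model of acetonitrile the order is kept in 23 of these, turned round in none and too close to call in 5; this pair is among those counted.

With a further pair of the class in view, carry the gap over from the gas phase to the conductor-like model of acetonitrile unchanged and allow 0.3 kcal/mol, which covers eight cases of ten; the barriers themselves move at least twice as far: 1.1 kcal/mol in the median against 0.1 kcal/mol; these numbers are on the change of medium alone, not on how true the continuum model is.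

This pair's own move of the gap, 1.5 kcal/mol, lies beyond the 0.3 kcal/mol that covers eight cases of ten; the oxazol-2-yl member has the lower barrier in the gas phase and in the conductor-like model of acetonitrile alike: the order holds.

How often such an estimate holds was counted on some computed cases of the class; for further cases it may hold less often.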